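Which bonds form and break in `[H]/[N:8]=[CH:7]\N.C[CH2:2][CH:3](C)[NH2:4]>>[H]/[N:4]=[CH:3]\C.C[CH2:2][CH:7](N)[NH2:8]`, and how high is the barrier of this step? Steps of two public data sets, computed anew, with the same pattern of forming, breaking and order-changing bonds between the same elements make up its class.

C7-C2 and N8-H4 form, and C2-C3 and H4-N4 break. Beside these four, C3-N4 rises to a double bond and C7-N8 drops to a single bond.

One molecule is formamidine. Its C7 carries one hydrogen and an amino group and stands in a double bond to N8, and N8 carries one hydrogen. The amino group on C7 takes no part in the bond changes. The other molecule is sec-butylamine. Its C3 carries one hydrogen, a methyl group, the amino nitrogen N4 and the methylene carbon C2. C2 carries two hydrogens and the terminal methyl group of the ethyl chain. N4 carries two hydrogens, and H4 is one of them. Both molecules are open-chain and neutral as drawn.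

The amine hands over two parts of itself. The ethyl group, attached through C2, leaves C3 for C7, and H4 leaves N4 for N8. At the saddle point the reacting atoms C7, C2, C3, N4, H4 and N8 form a ring of six atoms.

Two molecules come out of the step. One is ethanimine, whose new double bond joins C3 and N4; C3 now bears one hydrogen and a methyl group, and N4 bears one hydrogen. The other is a diamine with a new bond from C7 to C2: C7 bears one hydrogen, the amino group, N8 and the ethyl group, and N8 bears two hydrogens, one of them the former H4.

On geometries from B3LYP-D3(BJ)/def2-SVP throughout: electronic energies in the gas phase, with barriers from the separated molecules. 73.8 kcal/mol at M06-2X/def2-TZVP, 75.4 kcal/mol at ωB97M-V/def2-TZVP: this step's barrier moves by +1.6 kcal/mol between the two. Of its class 88 steps are computed alike: for them that move has a median of +1.9 kcal/mol, and eight of ten lie between +0.4 kcal/mol and +2.6 kcal/mol: this step lies inside that span. What to allow for on a next step of this class computed alike: 1.5 kcal/mol around the barrier at M06-2X/def2-TZVP with the class's median added, as in eight of ten or more of these steps. For this step the sum is 75.7 kcal/mol and the barrier at ωB97M-V/def2-TZVP 75.4 kcal/mol: 0.3 kcal/mol apart, within the allowance; with nothing added the two barriers lie 1.6 kcal/mol apart; this step is itself among the 88 steps counted.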